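`C1[C@H]([C@@H]1c1ccccc1)C(=O)NN[C:5](=[CH2:1])c1cc(ccc1)NC(=O)[C@H]1[C@@H](C(O)=O)CCCC1.C[C:8](C)C`

How close must the radical carbon C8 come to the methylene carbon C1 at the transition state of this step, and what is the barrier?

The reaction as drawn is `C1[C@H]([C@@H]1c1ccccc1)C(=O)NN[C:5](=[CH2:1])c1cc(ccc1)NC(=O)[C@H]1[C@@H](C(O)=O)CCCC1.C[C:8](C)C>>c1([C@@H]2C[C@H]2C(NN[C:5](c2cc(NC([C@@H]3CCCC[C@@H]3C(O)=O)=O)ccc2)[CH2:1][C:8](C)(C)C)=O)ccccc1`. The step is an addition of a carbon radical at the unsubstituted end of a vinyl arene.

Reading the structures gives the bond changes. One bond forms, C1-C8, and none breaks. C1-C5 falls to a single bond. C1 carries two hydrogens and is the outer carbon of the double bond. C5, the inner carbon, carries a hydrazide nitrogen and a benzene ring. That ring has an amide substituent in the meta position, and the amide leads to a cyclohexane ring with a carboxylic acid group. C8 carries three methyl groups. In the product, the radical centre is drawn on C5, next to the benzene ring and the hydrazide nitrogen.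

Three questions are open. What separates C1 and C8 at the saddle point? How much has the double bond stretched there? What does the step cost, and where does it finish?

The double bond of the substrate comes out with C1-C5 of length 1.33 Å at the start of the path. The optimised transition state has C1-C8 at 2.32 Å at the saddle, alongside C1-C5 at 1.36 Å at the transition state. The product has C1-C8 at 1.55 Å at the end of the path, alongside C1-C5 at 1.49 Å at the path's product end.

Now the energies. For these, the zero is the partners' complex, in gas-phase electronic energy. Both geometries and energies were produced by OrbMol v2, a neural network potential. The addition of the tert-butyl radical to the substrate has an 8.8 kcal/mol barrier. The step comes with a -25.8 kcal/mol reaction energy between the minima at either end. The barrier starts from a single arrangement and conformer of the partners, and a lower one may exist. The potential mimics ωB97M-V in def2-TZVPD.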